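`C1CCC(/[CH:6]=[CH:7]/[O:2][CH2:1][C:5]#[CH:8])C1>>C1CCC([C@H:6]([CH:8]=[C:5]=[CH2:1])[CH:7]=[O:2])C1`

`c1ccc(O/[CH:6]=[CH:7]/[O:2][CH2:1][C:5]#[CH:8])cc1>>c1ccc(O[C@@H:6]([CH:8]=[C:5]=[CH2:1])[CH:7]=[O:2])cc1`

The two reactions drawn here belong to one class: read from left to right, each is a propargyl Claisen-type [3,3]-sigmatropic rearrangement to an allene.

Common to the cyclopentyl member and the phenoxy member is a chain of six atoms: C6, C7, O2, C1, C5 and C8. Each reactant is a propargyl vinyl ether. The oxygen O2 links the vinyl carbon C7, double-bonded to C6, to the methylene carbon C1, and C1 carries the alkyne C5-C8, whose end C8 bears a hydrogen. In both reactions one bond forms, C6-C8, and one breaks, O2-C1. C7-O2 rises to a double bond, and C1-C5 rises to a double bond. C6-C7 drops to a single bond, and C5-C8, a triple bond in the reactant, is a double bond in the product. The one group that is changed sits directly on C6, an atom of the chain that gains a bond. In the cyclopentyl member, C6 carries a saturated five-membered carbon ring through one of its ring carbons; in the phenoxy member, it carries the oxygen of a phenoxy group. Each product is an aldehyde with an allene: C7 and O2 make up the aldehyde group, and C8, C5 and C1 make up the allene, with C1 as its methylene end. C6 is a saturated carbon with one hydrogen that joins the aldehyde group, the allene and the changed group.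

The zero of both barriers is the reactant at its lowest located minimum; the kind of energy and the level stay the same throughout: electronic energy, at B3LYP-D3(BJ)/def2-SVP; no structure is optimised anew in the solvent model: the geometries are the gas-phase ones; two barriers that lie 1.0 kcal/mol or less apart count as too close to call.

In the gas phase one finds a barrier of 26.4 kcal/mol for the cyclopentyl member and of 24.0 kcal/mol for the phenoxy member; between the two lies a gap of 2.4 kcal/mol, the phenoxy member being the lower.

In a conductor-like polarizable continuum model of toluene the barrier is 26.4 kcal/mol for the cyclopentyl member and 24.4 kcal/mol for the phenoxy member; the phenoxy member's is the lower by 2.0 kcal/mol.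

Going from the gas phase to the conductor-like model of toluene, the barrier of the cyclopentyl member moves by 0.0 kcal/mol, that of the phenoxy member by +0.4 kcal/mol; the phenoxy member's barrier less the cyclopentyl member's makes a gap of -2.4 kcal/mol before the change and of -2.0 kcal/mol after, a move of 0.4 kcal/mol.

For the 79 pairs counted in this class, which 54 reactions make up, a gap moves by 0.2 kcal/mol in the median where a barrier moves by 0.3 kcal/mol (sizes alone), and by 0.3 kcal/mol or less in eight pairs of ten; where the gap is called in the gas phase, in 64 pairs, the order holds in the conductor-like model of toluene in 64, turns in none and is too close to call in none; the count takes in this pair too.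

If a further pair of this class is in question, the estimate of the gap in the conductor-like model of toluene is the gap in the gas phase, to within 0.3 kcal/mol in eight cases of ten; a single barrier moves further, though by less than twice as much: 0.3 kcal/mol in the median against 0.2 kcal/mol; what is counted is what the change of medium does to a pair's gap, not the error of the continuum model.

The gap of this pair moves by 0.4 kcal/mol, which lies beyond the 0.3 kcal/mol that covers eight cases of ten; the order of the two holds, with the phenoxy member the lower in the gas phase as in the conductor-like model of toluene.

How often such an estimate holds was counted on some computed cases of the class; for further cases it may hold less often.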